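`C[C@]1(C2CC2)C[C@H:7]2[CH:6]=[N:4][C@@H:5]1[N:8]=[N:3]2`

A ring carbon bearing a methyl group and a cyclopropyl group stands next to C5, and a methylene group joins that carbon to C7, as the step is drawn: `C[C@]1(C2CC2)C[C@H:7]2[CH:6]=[N:4][C@@H:5]1[N:8]=[N:3]2>>C[C@]1(C2CC2)C[CH:7]=[CH:6][N:4]=[CH:5]1.[N:3]#[N:8]`. C5 also bears N8, N4 and one hydrogen; C7 bears N3, C6 and one hydrogen.

The step drawn here, read from left to right, is a retro-Diels-Alder loss of dinitrogen from the bicyclic adduct of an azine and an alkene.

What is the reactant? C5 and C7 are its two bridgeheads, linked by three bridges of two atoms each: N8 double-bonded to N3, N4 double-bonded to C6, and the substituted carbon with the methylene group.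

Which bonds change? Two bonds break, C7-N3 and N8-C5, and N3-N8 rises to a triple bond in the departing dinitrogen, `N#N`. C7-C6 rises to a double bond, C5-N4 rises to a double bond, and N4-C6 drops to a single bond.

What remains? The product `C[C@]1(C2CC2)C[CH:7]=[CH:6][N:4]=[CH:5]1` is a single six-membered ring, in which C5 is an imine carbon and C7 an alkene carbon.

Electronic energies in the gas phase, barriers from the reactant at its lowest located minimum; both levels on geometries from B3LYP-D3(BJ)/def2-SVP. From B3LYP-D3(BJ)/def2-SVP to ωB97M-V/def2-TZVP this step's barrier goes from 7.6 kcal/mol to 11.5 kcal/mol: by +3.9 kcal/mol. Its class, 376 steps computed alike, has a median of +3.3 kcal/mol for that change, with eight of ten from +2.8 kcal/mol to +3.8 kcal/mol: this step lies over the upper end of that span. The barrier at ωB97M-V/def2-TZVP of a next step computed alike is estimated by its barrier at B3LYP-D3(BJ)/def2-SVP with the class's median added, give or take 0.5 kcal/mol: eight of ten or more of the counted steps lay inside. For this step the sum of 7.6 kcal/mol and the median is 10.9 kcal/mol; the barrier at ωB97M-V/def2-TZVP is 11.5 kcal/mol, 0.6 kcal/mol away, outside the allowance; without the median the distance is 3.9 kcal/mol. The 376 steps counted include this step.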